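The drawing comes first: `C=C/[CH:3]=[N+:4](/C)[CH2-:8].C[C:2]#[C:7]c1ccoc1>>C=C[C@H:3]1[N:4](C)[CH2:8][C:2](C)=[C:7]1c1ccoc1`. On the left, C3 carries a vinyl group and one hydrogen and is double-bonded to N4. N4 bears a methyl group and the formal positive charge. C8 is a methylene end on N4 with the formal negative charge. In the alkyne, C2 carries a methyl group and C7 carries a furan ring. On the right, C3-C7 and C8-C2 are new bonds, and the product holds a ring of five atoms.

The step drawn here, read from left to right, is a 1,3-dipolar cycloaddition of an azomethine ylide to an alkyne.

What has to be known about this step? How high is its saddle point, and how much does that height depend on the kind of energy quoted? A height needs its terms: here the level is ωB97M-V/def2-TZVP//B3LYP-D3(BJ)/def2-SVP in the gas phase, energies are told in electronic energy and a barrier is measured from the separated molecules, save where something else is named. For the bare electronic energy, the calculation gives a barrier of 2.2 kcal/mol in electronic energy above the separated molecules at ωB97M-V/def2-TZVP//B3LYP-D3(BJ)/def2-SVP in the gas phase.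

A sceptic asks next what vibration does to this value. Zero-point energy is the vibrational energy that a molecule keeps even in its lowest vibrational state. With that term included, the saddle point stands at a barrier of 3.7 kcal/mol in electronic energy with zero-point energy above the separated molecules at ωB97M-V/def2-TZVP//B3LYP-D3(BJ)/def2-SVP in the gas phase. Is the same shift present at the level of the geometry? At B3LYP-D3(BJ)/def2-SVP in the gas phase, electronic energy with zero-point energy in place of electronic energy raises the barrier, counted from the separated molecules, by 1.5 kcal/mol.

Enthalpy is the next kind to test, and here the calculation arrives at a barrier of 3.0 kcal/mol in enthalpy above the separated molecules at ωB97M-V/def2-TZVP//B3LYP-D3(BJ)/def2-SVP in the gas phase. At the geometry level the comparison with the bare energy is direct: at B3LYP-D3(BJ)/def2-SVP in the gas phase, enthalpy in place of electronic energy moves the barrier, counted from the separated molecules, by 0.8 kcal/mol: the two values count as about the same.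

What happens with free energy? The harmonic treatment brings a barrier of 17.6 kcal/mol in free energy (harmonic, 1 atm) above the separated molecules at ωB97M-V/def2-TZVP//B3LYP-D3(BJ)/def2-SVP in the gas phase. The size of that step can be checked at the geometry level too: at B3LYP-D3(BJ)/def2-SVP in the gas phase, free energy (harmonic, 1 atm) in place of electronic energy raises the barrier, counted from the separated molecules, by 15.4 kcal/mol.

Does the handling of low modes matter? The treatment after Grimme yields a barrier of 17.8 kcal/mol in free energy (low modes after Grimme, 1 atm) above the separated molecules at ωB97M-V/def2-TZVP//B3LYP-D3(BJ)/def2-SVP in the gas phase.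

One choice remains open, the standard state. The harmonic treatment then comes out at a barrier of 15.7 kcal/mol in free energy (harmonic, 1 M) above the separated molecules at ωB97M-V/def2-TZVP//B3LYP-D3(BJ)/def2-SVP in the gas phase. The treatment after Grimme, on that same standard state, comes out at a barrier of 15.9 kcal/mol in free energy (low modes after Grimme, 1 M) above the separated molecules at ωB97M-V/def2-TZVP//B3LYP-D3(BJ)/def2-SVP in the gas phase.

Where does the step lead? The path has a -67.4 kcal/mol reaction energy in electronic energy between the minima at the two ends of the path at B3LYP-D3(BJ)/def2-SVP in the gas phase. The step shows a -75.0 kcal/mol reaction energy in electronic energy between the minima at the two ends of the path at ωB97M-V/def2-TZVP//B3LYP-D3(BJ)/def2-SVP in the gas phase.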